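In `CCC[C:1]1=[CH:7][C@H:2]2CC[C@@H:8]1[C:4]2=[O:6]>>CCC[C:1]1=[CH:8]CC[CH:2]=[CH:7]1.[C-:4]#[O+:6]`, a propyl chain sits on C1 and a carbonyl carbon, C4, bridges C2 and C8. As drawn, from left to right, this step is a cheletropic loss of carbon monoxide from a cyclic ketone to a diene.

The reactant is a bicyclic ketone. Its six-membered carbocycle runs from C1 through C7, C2, two methylene groups and C8 back to C1, and C4 spans that ring from C2 to C8 as a bridge of one atom. Each of the two bridgehead carbons, C2 and C8, carries one hydrogen, one bond to C4 and one bond to a methylene group. C2 is also joined to C7, and C8 to C1. C7 bears one hydrogen and is joined to C1 by the one carbon-carbon double bond of the reactant. C1 bears no hydrogen: its three neighbours are C7, C8 and the propyl chain. O6 is bonded to C4 alone. C2 and C8 are the two stereocentres as drawn, and the product has none.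

The step takes C4 out of the skeleton. C2-C4 breaks and C8-C4 breaks, and these are the two bonds that hold the bridge. C4 departs with O6, and C4-O6 rises to the triple bond of carbon monoxide, drawn with a negative charge on C4 and a positive charge on O6. In the ring, C7-C1 drops to a single bond, C2-C7 rises to a double bond and C1-C8 rises to a double bond. What is new in the product is a six-membered ring with two adjoining double bonds: C2 and C8 are now alkene carbons with one hydrogen each, and C1 carries the propyl chain.

Counted from the reactant at its lowest located minimum: electronic energies, gas phase, geometries from B3LYP-D3(BJ)/def2-SVP throughout. +3.8 kcal/mol: by so much this step's barrier moves from B3LYP-D3(BJ)/def2-SVP, 34.9 kcal/mol, to ωB97M-V/def2-TZVP, 38.7 kcal/mol. That move has a median of +2.5 kcal/mol in its class (378 steps computed alike) and runs from +1.2 kcal/mol to +3.4 kcal/mol in eight of ten: this step lies over the upper end of that span. The barrier at B3LYP-D3(BJ)/def2-SVP with the class's median added came within 1.3 kcal/mol of the barrier at ωB97M-V/def2-TZVP in eight of ten or more of these steps: allow for as much on a next step of the class. Tried on this step: 37.4 kcal/mol expected, 38.7 kcal/mol found at ωB97M-V/def2-TZVP: off by 1.3 kcal/mol, inside the allowance.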